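Which ring of atoms holds the bonds that change in `C(C[CH:2]=[O:6])C1C[CH2:7]1>>C1C[C@@H:2]([OH:6])[C@H:7]2C[C@@H]12`?

The steps of one class all share one pattern of changing bonds between the same elements; in this step a carbon-carbon bond forms, a hydrogen-oxygen bond forms, a carbon-hydrogen bond breaks and a carbon-oxygen double bond becomes a single bond; the members are steps that start from one molecule, taken from two public data sets and computed anew. The sorting looks at the changing bonds and at which of them share an atom, at nothing beyond in the molecule; the members hold up to 10 non-hydrogen atoms.

At the saddle point the reacting atoms C2, O6, H7 and C7 form a ring of four atoms.

What does each of these atoms carry in the reactant? `[O:6]=[CH:2]CCC1C[CH2:7]1` is an aldehyde whose chain of two methylene groups ends on a cyclopropane ring. C2 is the aldehyde carbon: it bears O6 through a double bond, one hydrogen and the chain. C7 is a methylene carbon of the cyclopropane ring, bonded to the ring carbon that carries the chain, and it bears H7 and another hydrogen.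

Which bonds change between these atoms? C2-C7 forms and joins the aldehyde carbon to the ring methylene carbon. C7-H7 breaks and O6-H7 forms. O6-C2 drops to a single bond.

What is new in the product? `[OH:6][C@@H:2]1CC[C@@H]2C[C@@H:7]21` has a new five-membered ring of C2, C7, the ring carbon that carried the chain and the two chain methylene carbons. C2 now bears a hydroxyl group, O6 with the former H7, and one hydrogen; C7 bears one hydrogen.

Both barriers count from the minimum at the reactant end of the path, at B3LYP-D3(BJ)/def2-SVP in the gas phase, with geometries and harmonic frequencies of that level; in this class one molecule passes through the saddle point. No vibration is ever at rest; what all of them keep at absolute zero is the zero-point energy, and its change enters the barrier. A correction of -3.1 kcal/mol leads from this step's barrier of 73.8 kcal/mol in electronic energy to 70.7 kcal/mol with zero-point energy. 96 steps counted for the class: a median correction of -3.5 kcal/mol, four in five between -4.5 kcal/mol and -2.6 kcal/mol; this step's correction lies inside that range. For a further step of the class: its electronic barrier less 3.5 kcal/mol, margin 1.0 kcal/mol: enough in at least four of five counted steps. On this step the rule predicts 70.3 kcal/mol, the calculation finds 70.7 kcal/mol, 0.4 kcal/mol away, inside the margin.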